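Which bonds have to be made and broken in `CO[C:9](=[CH2:8])[N-:3][N+:7]#[C:4]c1ccc(Br)cc1>>CO[C:9]1=[N:3][N:7]=[C:4](c2ccc(Br)cc2)[CH2:8]1`? One bond forms, C4-C8, and it closes a five-membered ring of N3, N7, C4, C8 and C9. No bond breaks as drawn. In the same step C9-C8 drops to a single bond, N3-C9 rises to a double bond, and C4-N7 passes from a triple to a double bond. The step drawn here, read from left to right, is a 1,5-electrocyclisation of an N-vinyl nitrile imine.

What has to be known about this step? Where the structures come from, for a start. The saddle point and the minima on both sides were optimised at B3LYP-D3(BJ)/def2-SVP, and every other level here is a single point on those geometries. Three questions stay open. How high is the barrier to closing C4-C8? How far does that number differ from level to level? Where does the product lie?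

A sceptic fixes the terms before accepting any value. The setting, unless another is named: electronic energy, B3LYP-D3(BJ)/def2-SVP, the gas phase, with a barrier measured from the reactant at its lowest located minimum.

The differences come ahead of the values themselves. What does a change of basis set alone do to the barrier? Going from B3LYP-D3(BJ)/def2-SVP to B3LYP-D3(BJ)/6-31G(d)//B3LYP-D3(BJ)/def2-SVP, in electronic energy in the gas phase, lowers the barrier, counted from the reactant at its lowest located minimum, by 2.5 kcal/mol. What about a further basis set on the same functional? Going from B3LYP-D3(BJ)/def2-SVP to B3LYP-D3(BJ)/def2-TZVP//B3LYP-D3(BJ)/def2-SVP, in electronic energy in the gas phase, moves the barrier, counted from the reactant at its lowest located minimum, by 0.8 kcal/mol: the two values count as about the same. Does the answer hang on the functional? A different one on the original basis set puts that to the test. Going from B3LYP-D3(BJ)/def2-SVP to PBE0-D3(BJ)/def2-SVP//B3LYP-D3(BJ)/def2-SVP, in electronic energy in the gas phase, moves the barrier, counted from the reactant at its lowest located minimum, by 0.5 kcal/mol: the two values count as about the same. A third functional comes with two basis sets, and each has to be looked at. Going from B3LYP-D3(BJ)/def2-SVP to ωB97X-D/def2-SVP//B3LYP-D3(BJ)/def2-SVP, in electronic energy in the gas phase, moves the barrier, counted from the reactant at its lowest located minimum, by 0.2 kcal/mol: the two values count as about the same. With its other basis set, going from B3LYP-D3(BJ)/def2-SVP to ωB97X-D/def2-TZVP//B3LYP-D3(BJ)/def2-SVP, in electronic energy in the gas phase, moves the barrier, counted from the reactant at its lowest located minimum, by 0.9 kcal/mol: the two values count as about the same.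

Differences alone leave the height itself unstated. What are the barriers, then? Level after level on the same structures (the saddle point and the minima on both sides, from B3LYP-D3(BJ)/def2-SVP), the barrier in electronic energy above the reactant at its lowest located minimum in the gas phase reads 15.2 kcal/mol at B3LYP-D3(BJ)/def2-SVP, 12.7 kcal/mol at B3LYP-D3(BJ)/6-31G(d), 14.4 kcal/mol at B3LYP-D3(BJ)/def2-TZVP, 15.7 kcal/mol at PBE0-D3(BJ)/def2-SVP, 15.0 kcal/mol at ωB97X-D/def2-SVP and 14.3 kcal/mol at ωB97X-D/def2-TZVP.

The remaining question concerns the end of the path: where does the product lie relative to the reactant? The levels come in the same sequence. First stands a -44.3 kcal/mol reaction energy between the reactant and the product, each at its lowest located minimum, in electronic energy at B3LYP-D3(BJ)/def2-SVP in the gas phase. Next comes a -49.0 kcal/mol reaction energy between the reactant and the product, each at its lowest located minimum, in electronic energy at B3LYP-D3(BJ)/6-31G(d)//B3LYP-D3(BJ)/def2-SVP in the gas phase. The further basis set brings a -44.4 kcal/mol reaction energy between the reactant and the product, each at its lowest located minimum, in electronic energy at B3LYP-D3(BJ)/def2-TZVP//B3LYP-D3(BJ)/def2-SVP in the gas phase. The different functional gives a -49.2 kcal/mol reaction energy between the reactant and the product, each at its lowest located minimum, in electronic energy at PBE0-D3(BJ)/def2-SVP//B3LYP-D3(BJ)/def2-SVP in the gas phase. The third functional gives a -52.6 kcal/mol reaction energy between the reactant and the product, each at its lowest located minimum, in electronic energy at ωB97X-D/def2-SVP//B3LYP-D3(BJ)/def2-SVP in the gas phase. Its other basis set brings a -52.7 kcal/mol reaction energy between the reactant and the product, each at its lowest located minimum, in electronic energy at ωB97X-D/def2-TZVP//B3LYP-D3(BJ)/def2-SVP in the gas phase.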